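`C1C[N+:5]([O-:4])=[CH:9]C1.C[C:7](C=O)=[CH2:8]`

The question: what does exchanging the formyl group on C7 for a nitro group do to the barrier and to the transition state when the dipole `[O-][N+]1=CCCC1` adds to the alkene?

The two reactions as drawn are `C1C[N+:5]([O-:4])=[CH:9]C1.C[C:7](C=O)=[CH2:8]>>C[C@:7]1(C=O)[O:4][N:5]2CCC[C@@H:9]2[CH2:8]1` for the formyl member and `C1C[N+:5]([O-:4])=[CH:9]C1.C[C:7]([N+](=O)[O-])=[CH2:8]>>C[C@@:7]1([N+](=O)[O-])[O:4][N:5]2CCC[C@H:9]2[CH2:8]1` for the nitro member. In each alkene, C7 carries a methyl group and the varied group, and C8 is a methylene end. The formyl group joins C7 through its carbon, the nitro group through its nitrogen. In the dipole, O4 and C9 are the two ends and N5 is the middle atom. O4-C7 and C9-C8 form, and a new ring of five atoms closes. The varied group therefore sits directly on an atom that gains a bond, and C8, the other alkene atom that gains one, is its neighbour. Everything else in the two reactions is alike.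

This leaves three questions. How far does the barrier move? What happens to each new bond at the transition state? Where does the step end?

For the barrier, energies are given in electronic energy at ωB97M-V/def2-TZVP//B3LYP-D3(BJ)/def2-SVP in the gas phase and a barrier is counted from the separated molecules, unless something else is named. Going from the formyl member to the nitro member lowers the barrier in electronic energy above the separated molecules at ωB97M-V/def2-TZVP//B3LYP-D3(BJ)/def2-SVP in the gas phase by 3.8 kcal/mol, from 11.2 kcal/mol to 7.4 kcal/mol.

Now the saddle points. The transition state of the formyl member is exo and s-cis, and that of the nitro member is exo. Bond orders are Wiberg bond orders in the IAO basis, at B3LYP-D3(BJ)/def2-SVP. The bond to ask about is O4-C7, at the carbon with the varied group, and then C9-C8. How do these two bonds stand against each other in each member? At the transition state of the formyl member, C9-C8 is further along than O4-C7, and at the transition state of the nitro member, O4-C7 is less advanced than C9-C8. And from one member to the other? The two members are about the same in the mean share of their change in bond order that the two forming bonds have made, the share of its change in bond order that C9-C8 has made, the share of its change in bond order that O4-C7 has made and the synchronicity, all at the transition state. As for the place on the path, the transition state is early in both members.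

The end of the step comes next. In the product of each member, C9-N5 drops to a single bond and C8-C7 drops to a single bond. For the two products, the reaction energy in electronic energy between the separate, relaxed molecules of the two sides at ωB97M-V/def2-TZVP//B3LYP-D3(BJ)/def2-SVP in the gas phase for the nitro member, -38.0 kcal/mol, is lower than that for the formyl member, -32.7 kcal/mol.

Finally, the barrier in electronic energy above the separated molecules at B3LYP-D3(BJ)/def2-SVP in the gas phase for the nitro member, 1.5 kcal/mol, is lower than that for the formyl member, 4.7 kcal/mol.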